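`COC/[C:9](=[CH:2]\CCC[CH:4]=[CH2:6])[CH:7]=[CH2:3]`

A methoxymethyl group sits on C9, and C9 stands between C2 and C7 in a run of double bond, single bond and double bond. C3 is a methylene end of that run. C2 carries a tether of three methylene groups, and the tether ends at C4, which bears the terminal double bond to C6. Drawn with labels, the step is `COC/[C:9](=[CH:2]\CCC[CH:4]=[CH2:6])[CH:7]=[CH2:3]>>COC[C:9]1=[CH:7][CH2:3][CH2:6][C@H:4]2CCC[C@H:2]21`. As drawn, from left to right, this step is an intramolecular Diels-Alder reaction. Two bonds form, C2-C4 and C3-C6. C9-C7 rises to a double bond, while C2-C9, C7-C3 and C4-C6 each drop to a single bond. The product as drawn holds a six-membered ring fused to a five-membered ring.

From the structures alone, the forecaster reasoned that no strong electronic bias should act. It judged the terminal double bond to be unactivated and the group on C9 to be only weakly donating. The forecaster expected an ordinary thermal barrier, lowered somewhat by the tether and raised slightly by closing the chain into the five-membered ring. The forecaster reasoned that the tether would force C2 and C4 together, and it expected C2-C4 to change before C3-C6. The forecaster pictured a central transition state with both new bonds partly made and the conjugation only partly lost. The forecaster concluded that one transition state and no intermediate would make a path of one stage.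

Now to the path. What follows is electronic energy at B3LYP-D3(BJ)/def2-SVP in the gas phase, with each barrier counted from the minimum at the reactant end of the path, wherever nothing else is named. By bond order is meant the Wiberg bond order in the IAO basis. The atoms to watch are C2 and C4 on one side and C3 and C6 on the other. 25% of the way along the stretch of the path in which the bonds change, the electronic energy at B3LYP-D3(BJ)/def2-SVP in the gas phase lies 15.4 kcal/mol above the minimum at the reactant end of the path; C2-C4 measures 2.52 Å (bond order 0.12), C3-C6 measures 2.44 Å (0.16).

Where does the transition state lie? The transition state lies at 45% of the stretch of the path in which the bonds change. Its ring fusion is cis. Its height comes out as a 24.2 kcal/mol barrier above the minimum at the reactant end of the path, in electronic energy at ωB97M-V/def2-TZVP//B3LYP-D3(BJ)/def2-SVP in the gas phase. Beside that value stands a 19.4 kcal/mol barrier above the minimum at the reactant end of the path, in electronic energy at B3LYP-D3(BJ)/def2-SVP in the gas phase. The blind forecast of 23.0 kcal/mol for the barrier in electronic energy above the minimum at the reactant end of the path at B3LYP-D3(BJ)/def2-SVP in the gas phase was 3.6 kcal/mol too high.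

How far along are the two forming bonds at this saddle point? The blind forecast that the transition state would be central does not hold: the two forming bonds have made 35% of their change in bond order at the transition state, on average: by that measure (under 40% early, over 60% late) it is early; where it lies on the way, in per cent of the stretch, is another measure.

Do the two forming bonds change together or one after the other? C2-C4 reaches half of its change at 57% of the stretch of the path in which the bonds change; C3-C6 reaches half of its change at 51% of that stretch. The blind forecast that C2-C4 would change before C3-C6 along the path has the numbers leaning against it: they put C3-C6 ahead, though not by enough on every measure for a firm call. As for the course of the whole change, the forecast that the path would run in one stage holds: along the path the bonds change in one stage.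

The same two pairs of atoms, C2 with C4 and C3 with C6, are the ones to read again further down the path. 96% of the way along the stretch of the path in which the bonds change, the electronic energy at B3LYP-D3(BJ)/def2-SVP in the gas phase lies 20.4 kcal/mol below the minimum at the reactant end of the path; C2-C4 measures 1.79 Å (bond order 0.88), C3-C6 measures 1.63 Å (0.96). The path goes on beyond the point at 96% of that stretch: the energy there is still 14.7 kcal/mol above the minimum at the product end of the path. The step as a whole has a -35.1 kcal/mol reaction energy between the minima at the two ends of the path, in electronic energy at B3LYP-D3(BJ)/def2-SVP in the gas phase.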